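The bonds made and broken in `FC(F)[CH2:1][OH:8].Fc1ccc(C[CH:3]=[O:7])cc1>>FC(F)[CH:1]=[O:8].Fc1ccc(C[CH2:3][OH:7])cc1` are four: H1-C1 breaks, O8-H8 breaks, H1-C3 forms and H8-O7 forms. What do the structures say about these atoms? In `[OH:8][CH2:1]C(F)F`, C1 carries H1 and the hydroxyl oxygen O8, and O8 carries H8. In `[O:7]=[CH:3]Cc1ccc(F)cc1`, C3 is the carbonyl carbon, double-bonded to O7. H1 passes from carbon to carbon, and H8 from oxygen to oxygen. C1-O8 rises to a double bond and C3-O7 drops to a single bond.

The step drawn here, read from left to right, is an uncatalysed transfer of two hydrogens from an alcohol to a carbonyl group.

What has to be known about the structures behind any energy? The saddle point and the minima on both sides were optimised at B3LYP-D3(BJ)/def2-SVP, and every other level is a single point on those geometries. How high is the barrier, and how much of that number belongs to the level? A sceptic also asks where a barrier is counted from. Unless something else is named, barriers are counted from the separated molecules and given in electronic energy, in the gas phase, at B3LYP-D3(BJ)/def2-SVP.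

For the saddle point, the calculation finds a barrier of 20.9 kcal/mol in electronic energy above the separated molecules at B3LYP-D3(BJ)/def2-SVP in the gas phase. What do the single points say? The first brings a barrier of 27.5 kcal/mol in electronic energy above the separated molecules at M06-2X/6-31G(d)//B3LYP-D3(BJ)/def2-SVP in the gas phase. The second brings a barrier of 24.7 kcal/mol in electronic energy above the separated molecules at PBE0-D3(BJ)/def2-TZVP//B3LYP-D3(BJ)/def2-SVP in the gas phase. The third brings a barrier of 24.9 kcal/mol in electronic energy above the separated molecules at ωB97X-D/def2-SVP//B3LYP-D3(BJ)/def2-SVP in the gas phase.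

And what separates the two sides of the step? The energy balance starts from a reaction energy that comes to 6.6 kcal/mol in electronic energy between the separate, relaxed molecules of the two sides at B3LYP-D3(BJ)/def2-SVP in the gas phase. The first single point gives a reaction energy that comes to 6.7 kcal/mol in electronic energy between the separate, relaxed molecules of the two sides at M06-2X/6-31G(d)//B3LYP-D3(BJ)/def2-SVP in the gas phase. The second gives a reaction energy that comes to 7.0 kcal/mol in electronic energy between the separate, relaxed molecules of the two sides at PBE0-D3(BJ)/def2-TZVP//B3LYP-D3(BJ)/def2-SVP in the gas phase. The third gives a reaction energy that comes to 6.5 kcal/mol in electronic energy between the separate, relaxed molecules of the two sides at ωB97X-D/def2-SVP//B3LYP-D3(BJ)/def2-SVP in the gas phase.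

How far, then, does each barrier stand from the one at the level of the geometry? Taking the single points in their order, set against B3LYP-D3(BJ)/def2-SVP, M06-2X/6-31G(d)//B3LYP-D3(BJ)/def2-SVP raises the barrier, counted from the separated molecules, by 6.6 kcal/mol; both barriers are in electronic energy in the gas phase. Next, set against B3LYP-D3(BJ)/def2-SVP, PBE0-D3(BJ)/def2-TZVP//B3LYP-D3(BJ)/def2-SVP raises the barrier, counted from the separated molecules, by 3.8 kcal/mol; both barriers are in electronic energy in the gas phase. For the third, set against B3LYP-D3(BJ)/def2-SVP, ωB97X-D/def2-SVP//B3LYP-D3(BJ)/def2-SVP raises the barrier, counted from the separated molecules, by 4.0 kcal/mol; both barriers are in electronic energy in the gas phase.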